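The exam question asks which bonds the step `FC(F)(F)[C:1]#[N+:4][O-:8].[CH2:3]=[S:2]>>FC(F)(F)[C:1]1=[N:4][O:8][CH2:3][S:2]1` makes and unmakes, and what separates its two sides. The trifluoromethyl group sits on C1, and C3 is a methylene end. The step drawn here, read from left to right, is a 1,3-dipolar cycloaddition of a nitrile oxide to a thiocarbonyl group. On the left stand two molecules. The first, `[O-:8][N+:4]#[C:1]C(F)(F)F`, is trifluoroacetonitrile oxide, with a formal positive charge on N4 and a formal negative charge on O8. The second, `[CH2:3]=[S:2]`, is thioformaldehyde, the smallest molecule of the step, with S2 as its sulfur atom and C3 as its carbon atom. On the right stands one molecule, `FC(F)(F)[C:1]1=[N:4][O:8][CH2:3][S:2]1`, a ring of five atoms closed through C1, N4, O8, C3 and S2, and it carries no formal charges. Two bonds are new on the product side: C1-S2 joins carbon to sulfur, and O8-C3 joins oxygen to carbon. S2-C3 drops to a single bond. C1-N4 is drawn triple on the left and double on the right. No bond is lost outright.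

For both reaction energies the reactant side's energy is taken off the product side's: a difference between the separate, relaxed molecules of the two sides; throughout this class two molecules become one; energies, geometries and harmonic frequencies alike come from B3LYP-D3(BJ)/def2-SVP, gas phase. This step's reaction energy is -46.1 kcal/mol in electronic energy and -42.0 kcal/mol with zero-point energy: a correction of +4.1 kcal/mol. Every vibration keeps some energy even at absolute zero, its zero-point energy; two molecules end as one, so free motion has turned into further vibrations, and the product side holds more zero-point energy. Class aside, over 22,029 computed steps in which two molecules become one, none larger than 28 non-hydrogen atoms, the median of the corrections is +4.5 kcal/mol and four in five fall between +3.4 kcal/mol and +5.6 kcal/mol; a step of an unknown class can go by this: add 4.5 kcal/mol to its electronic reaction energy, give or take 1.1 kcal/mol. That count is mostly of cycloadditions, though, and a whole class of any kind can lie outside its margin. For the 71 steps counted in this class alone the correction has a median of +3.1 kcal/mol and spans +2.5 kcal/mol to +4.1 kcal/mol in four cases of five; this step lies at the upper end of that range. The reaction energy with zero-point energy of a further step of this class is estimated by its electronic reaction energy plus 3.1 kcal/mol, the margin being 1.0 kcal/mol, as far as that range reaches from the median; neither margin says how accurate a reaction energy is at this level: each measures the spread of the correction. Worked on this step, the rule by the count of molecules gives -41.6 kcal/mol; computed: -42.0 kcal/mol; 0.4 kcal/mol apart, inside the count's margin of 1.1 kcal/mol. With the class's median instead, -46.1 kcal/mol plus 3.1 kcal/mol makes -43.0 kcal/mol, 1.0 kcal/mol away from the computed -42.0 kcal/mol, inside the class's margin of 1.0 kcal/mol; of the two the rule by the count of molecules lands nearer. This step's electronic reaction energy is better taken from ωB97M-V/def2-TZVP, which on the same geometries gives -54.5 kcal/mol.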